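In the reaction as drawn, `CNC(=O)[C@H:3]1[CH:2]=[CH:6][CH:5]=[CH:7]1>>CNC(=O)[C:3]1=[CH:2][CH:6]=[CH:5][CH2:7]1`, the one substituent stands on a reacting atom: C3 holds H3 and a carboxamide group, whose carbonyl carbon is bonded directly to C3 and whose nitrogen bears a methyl group and a hydrogen. As drawn, from left to right, this step is a [1,5]-sigmatropic hydrogen shift. The carbon that receives H3 is C7, a ring neighbour of C3, and in the reactant C7 bears one hydrogen and carries no substituent. The other ring neighbour of C3 is C2, which also bears one hydrogen.

The reactant is a cyclopentadiene: five carbons in one ring, two carbon-carbon double bonds and one saturated ring carbon. That saturated carbon is C3, the atom that holds both H3 and the carboxamide group. C2 is doubly bonded to C6, C7 is doubly bonded to C5, and a single bond joins C6 and C5. Each of these four ring carbons bears one hydrogen.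

Two bonds to hydrogen are involved. H3-C3 breaks, and H3-C7 forms. The ring bonds change in the same step: C3-C2 rises to a double bond and C6-C5 rises to a double bond, while C2-C6 drops to a single bond and C5-C7 drops to a single bond. The two carbons between which H3 moves are joined by a single bond in both structures as drawn, and the ring stays closed.

In the product, C3 has lost its hydrogen and is doubly bonded to C2, so the carbonyl carbon is now attached to a ring double bond. C7 has become a ring methylene, holding the former H3 beside the hydrogen that it already had. The double bonds C3-C2 and C6-C5 are linked through C2-C6. C3 carries a stereo mark in the reactant only because the labels tell its two identical ring branches apart; it is not a stereocentre, and the product as drawn has none. The bonds within the carboxamide group are the same on both sides. Reactant and product are isomers, each a substituted cyclopentadiene bearing the same carboxamide group on C3.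

How far a bond has come means the share that it has made of its change in Wiberg bond order between the path's two ends; energies are electronic, at B3LYP-D3(BJ)/def2-SVP, in the gas phase, counted from the minimum at the reactant end of the path. The barrier comes to 22.9 kcal/mol, the reaction energy to -4.6 kcal/mol. The saddle point has H3-C7 at 1.33 Å (bond order 0.41) and H3-C3 at 1.29 Å (bond order 0.45). On the mean the two forming and breaking bonds have come 47% of their way at the saddle point; the 508 steps of its class computed alike show a median of 49%, eight of ten between 47% and 51%: this step lies at the lower edge of that span, within a point of its end. Of these steps the half with a reaction energy of -3.4 kcal/mol or under has its saddle points at a median of 49%, the other half at 50%: within a point of each other: in this class the two halves do not part; this step is of the half with the lower reaction energies. Three classes computed alike, in the order of their median reaction energies, each with that median and with the median of how far the bonds have come at its saddle points: a Curtius rearrangement, 165 steps: -47.7 kcal/mol, 35%; a [3,3]-sigmatropic rearrangement of an allylic imidate to an amide (the Overman type), 90 steps: -19.1 kcal/mol, 45%; this step's class, 508 steps: -3.4 kcal/mol, 49%. On a next step of this step's class allow for 2 points to either side of the class's median: eight of ten or more of its steps lie within that. At the more reliable ωB97M-V/def2-TZVP the median reaction energy for the Curtius rearrangement would be about -56 kcal/mol in place of -47.7 kcal/mol.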